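Bonds to make and break in `C[C:5](CC#N)([CH3:4])[N+:8](C)(C)[O-:6]>>C[C:5](CC#N)=[CH2:4].C[N:8](C)[OH:6]`: H4-O6 forms, H4-C4 breaks and C5-N8 breaks.

As drawn, from left to right, this step is a Cope elimination.

Reading the left side: C5 carries a methyl group, a methylene arm ending in the cyano group, C4 and N8. C4 is a methyl carbon bearing H4. N8 bears two further methyl groups and O6, with a formal positive charge on N8 and a formal negative charge on O6. On the right side both formal charges are gone. O6 now carries the former H4, N8 keeps its two methyl groups, and C4-C5 rises to a double bond, with C4 as a methylene end. The cyano group and its methylene arm stay as drawn. One molecule goes in and two come out.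

Three things to pin down. How high does the saddle point stand over the reactant? How far does that number differ from level to level? And what separates the two sides of the reaction at each level?

The saddle point and the minima on both sides were optimised at B3LYP-D3(BJ)/def2-SVP, and every other level here is a single point on those structures. The setting, unless another is named: electronic energy, B3LYP-D3(BJ)/def2-SVP, the gas phase, with a barrier measured from the reactant at its lowest located minimum.

Barrier first. The optimised saddle point has a 17.3 kcal/mol barrier above the reactant at its lowest located minimum, in electronic energy at B3LYP-D3(BJ)/def2-SVP in the gas phase. Now the single points, one level after another. The first gives a 27.0 kcal/mol barrier above the reactant at its lowest located minimum, in electronic energy at M06-2X/def2-TZVP//B3LYP-D3(BJ)/def2-SVP in the gas phase. From the second single point the calculation obtains a 21.6 kcal/mol barrier above the reactant at its lowest located minimum, in electronic energy at PBE0-D3(BJ)/def2-TZVP//B3LYP-D3(BJ)/def2-SVP in the gas phase. The third yields a 26.7 kcal/mol barrier above the reactant at its lowest located minimum, in electronic energy at ωB97M-V/def2-TZVP//B3LYP-D3(BJ)/def2-SVP in the gas phase.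

Next the two sides, with the alkene `C=C(C)CC#N` and `CN(C)O` set against `CC(C)(CC#N)[N+](C)(C)[O-]`. The optimised structures come with a reaction energy of 6.3 kcal/mol between the separate, relaxed molecules of the two sides, in electronic energy at B3LYP-D3(BJ)/def2-SVP in the gas phase. The first single point gives a reaction energy of 6.0 kcal/mol between the separate, relaxed molecules of the two sides, in electronic energy at M06-2X/def2-TZVP//B3LYP-D3(BJ)/def2-SVP in the gas phase. The second gives a reaction energy of 7.2 kcal/mol between the separate, relaxed molecules of the two sides, in electronic energy at PBE0-D3(BJ)/def2-TZVP//B3LYP-D3(BJ)/def2-SVP in the gas phase. The third gives a reaction energy of 5.7 kcal/mol between the separate, relaxed molecules of the two sides, in electronic energy at ωB97M-V/def2-TZVP//B3LYP-D3(BJ)/def2-SVP in the gas phase.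

Now the shifts in the barrier, taken in the order used for the single points above. For the first single point, with B3LYP-D3(BJ)/def2-SVP as the reference, M06-2X/def2-TZVP//B3LYP-D3(BJ)/def2-SVP gives a barrier, counted from the reactant at its lowest located minimum, that is 9.7 kcal/mol higher, in electronic energy in the gas phase. For the second, with B3LYP-D3(BJ)/def2-SVP as the reference, PBE0-D3(BJ)/def2-TZVP//B3LYP-D3(BJ)/def2-SVP gives a barrier, counted from the reactant at its lowest located minimum, that is 4.3 kcal/mol higher, in electronic energy in the gas phase. For the third, with B3LYP-D3(BJ)/def2-SVP as the reference, ωB97M-V/def2-TZVP//B3LYP-D3(BJ)/def2-SVP gives a barrier, counted from the reactant at its lowest located minimum, that is 9.4 kcal/mol higher, in electronic energy in the gas phase.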